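Before any number, what could the forecaster see, and what could it not? It had the structures, the bonds that change, the level and the medium, and no number of the calculation reached it. The drawing is this: `COC[C:6](=[CH:7]/[CH:11]=[CH2:1])/[CH:4]=[CH:9]\[CH3:5]>>COC[C:6](/[CH:7]=[CH:11]\[CH3:1])=[CH:4]/[CH:9]=[CH2:5]`.

As drawn, from left to right, this step is a [1,7]-sigmatropic hydrogen shift.

What does the drawing hold? H5 sits on C5, the methyl carbon at one end of the chain. C5 is joined to C9, C9 is doubly bonded to C4, C4 is joined to C6, and C6 is doubly bonded to C7. C7 is joined to C11, and C11 is doubly bonded to C1, the methylene end. The methoxymethyl group stands on C6. H5-C5 breaks and H5-C1 forms. C5-C9, C4-C6 and C7-C11 each rise to a double bond, while C9-C4, C6-C7 and C11-C1 each drop to a single bond.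

What would somebody with only these structures reason from? The forecaster reasoned that the two sides were one compound with the labels interchanged. The forecaster concluded that the reaction should be thermoneutral. The saddle point should then be symmetric, with H5 midway between C5 and C1. Both partial bonds should be stretched to the same length. That would place the transition state centrally along the path. For the height of the barrier, the forecaster pictured the triene coiled into a helix. H5 would leave one face at C5 and arrive on the opposite face at C1. H5 would have to bridge two carbons lying apart in the relaxed chain. The chain would also have to twist out of its extended conjugation, at a cost in lost conjugation. The forecaster judged that these costs would fix the height of the barrier.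

What does the optimised geometry say? Start with the bond that has to go. The calculation has an H5-C5 distance of 1.11 Å at the reactant end of the path, then an H5-C5 distance of 1.38 Å at the transition state.

The forecast of 1.42 Å for H5-C5 is 0.04 Å longer than the calculated value and counts as a hit.

The bond that has to form comes next. On the product side the computed structure has an H5-C1 distance of 1.11 Å at the product end of the path, and the saddle point has an H5-C1 distance of 1.37 Å at the transition state.

The forecast of 1.42 Å for H5-C1 is 0.05 Å longer than the calculated value and counts as a hit.

Set side by side, H5-C1 at the transition state, 1.37 Å, and H5-C5, 1.38 Å, are about the same.

Distances leave a question open: how much bonding remains at them, and where does the charge sit? The bond orders are of Wiberg's kind, in the IAO basis and the charges are IAO charges, at B3LYP-D3(BJ)/def2-SVP. Take the charge to begin with. The migrating atom shows 0.14 e on H5 at the reactant end of the path, beside 0.16 e on H5 at the transition state. The carbon it leaves shows -0.39 e on C5 at the reactant end of the path, beside -0.34 e on C5 at the transition state. The carbon it reaches shows -0.28 e on C1 at the reactant end of the path, beside -0.34 e on C1 at the transition state.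

Now the bonding. Around the hydrogen, the saddle point has H5-C5 with a bond order of 0.45 and H5-C1 with a bond order of 0.46. What of the chain that carries the electrons along? Along it the saddle point has C5-C9 with a bond order of 1.37, C4-C6 with a bond order of 1.38 and C7-C11 with a bond order of 1.45. Next to these stand C9-C4 with a bond order of 1.46, C6-C7 with a bond order of 1.39 and C11-C1 with a bond order of 1.37.

How far has each bond to the hydrogen travelled? H5-C5 has covered 52% of the way to its product bond order, and H5-C1 has covered 49% of the way to its product bond order. The two forming and breaking bonds have made 50% of their change in bond order on average. H5-C5 and H5-C1 are about equally far along at the transition state. The calculation assigns the step a synchronicity of 0.97 at the transition state. On the place of the saddle point along the path, the blind forecast that the transition state would be central holds: the transition state is central.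

How many stages does the path pass through? The path has a single stage.

Energies are the remaining question, and a sceptic wants their terms fixed beforehand. The level is ωB97M-V/def2-TZVP//B3LYP-D3(BJ)/def2-SVP in the gas phase and the energies are given in electronic energy, unless something else is named; a barrier is counted from the reactant at its lowest located minimum.

What separates the two sides? The calculation returns a reaction energy of 0.0 kcal/mol in electronic energy between the separate, relaxed molecules of the two sides at ωB97M-V/def2-TZVP//B3LYP-D3(BJ)/def2-SVP in the gas phase.

Does the surrounding medium move the climb? Going from the gas phase to the SMD (solvation model based on density) continuum model of acetonitrile at B3LYP-D3(BJ)/def2-SVP, in electronic energy, moves the barrier, counted from the reactant at its lowest located minimum, by 0.1 kcal/mol, which counts as about the same. Going from the gas phase to the SMD (solvation model based on density) continuum model of toluene at B3LYP-D3(BJ)/def2-SVP, in electronic energy, moves the barrier, counted from the reactant at its lowest located minimum, by 0.0 kcal/mol, which counts as about the same.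

What remains is the height itself, and how it reads across the methods. With the saddle point and the minima on both sides kept as optimised at B3LYP-D3(BJ)/def2-SVP, the barrier in electronic energy above the reactant at its lowest located minimum in the gas phase comes to 20.4 kcal/mol at B3LYP-D3(BJ)/def2-SVP, 21.7 kcal/mol at B3LYP-D3(BJ)/6-31G(d), 25.6 kcal/mol at M06-2X/6-311+G(d,p), 20.5 kcal/mol at PBE0-D3(BJ)/def2-TZVP and 27.8 kcal/mol at ωB97M-V/def2-TZVP.

The blind forecast of 24.0 kcal/mol for the barrier in electronic energy above the reactant at its lowest located minimum at ωB97M-V/def2-TZVP//B3LYP-D3(BJ)/def2-SVP in the gas phase lies 3.8 kcal/mol under the calculated value.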